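`FC(F)(F)c1ccc(-c2sc3ccccc3c2[CH:1]=[O:2])cc1.[RuH2:3]<-1<-2(<-[C-]#[O+])<-[P](CC[NH:6]2CC[P]1(C(C)C)C(C)C)(C(C)C)C(C)C`

We begin with the organic partner, an aldehyde whose C1 holds O2 and is attached to the thiophene ring of a benzothiophene, on the carbon beside the one that carries a para-trifluoromethylphenyl group. On the board we set this aldehyde beside its ruthenium dihydride partner: `FC(F)(F)c1ccc(-c2sc3ccccc3c2[CH:1]=[O:2])cc1.[RuH2:3]<-1<-2(<-[C-]#[O+])<-[P](CC[NH:6]2CC[P]1(C(C)C)C(C)C)(C(C)C)C(C)C>>FC(F)(F)c1ccc(-c2sc3ccccc3c2[CH2:1][O-:2])cc1.[RuH+:3]<-1<-2(<-[P](CC[NH:6]1CC[P]2(C(C)C)C(C)C)(C(C)C)C(C)C)<-[C-]#[O+]`. The neural network potential OrbMol v2 yielded energies and coordinates. The two molecules lie together as a single complex at the start. The change drawn is a hydride transfer from ruthenium to a carbonyl carbon, which gives an ion pair. As the drawing has it, C1-H3 forms, and Ru3-H3 breaks. This is one step of the cycle, from a complex taken as already formed. The ligands of Ru3 at the start include carbon monoxide and an amine pincer with two diisopropylphosphino arms. We also read a second hydride on Ru3 and H6 on N6.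

The forecaster had the drawing, the kind of step, the method and a note on the starting form, but no number. The forecaster reasoned that the two hydrides, opposite each other on the metal, pushed against one another and left H3 unusually hydridic and loosely held, helped by the electron-rich phosphine arms, with the carbon monoxide across from the nitrogen rather than from H3. It judged the aldehyde a good acceptor, its ring made electron-poorer by the trifluoromethyl-bearing aryl group, though crowding and conjugation tempered C1 a little. It expected H6 to hydrogen-bond to O2, guide the carbonyl into place outside the metal's coordination sphere and hold harder as charge built on O2, which pointed to a small barrier. It reasoned that separating charge in the gas phase stayed affordable, as the ions remained in tight contact, with the alkoxide held by H6 and lying near the cationic, five-coordinate metal, whose open site the remaining hydride stabilised. It judged that these gains and the electron-poor aryl groups roughly offset the lost ruthenium-hydride bond and the lost carbonyl pi bond, leaving the step a little uphill. From these two estimates it expected a slightly early saddle point, with H3 only modestly stretched from the metal and C1-H3 still long, but the inference was mistaken, since by Hammond's postulate an uphill step points, if anything, to a late saddle.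

Now we turn to what the calculation gives, and we look first at the moving hydrogen. C1-H3 is 1.58 Å at the transition state, and Ru3-H3 reads 1.76 Å in the transition structure. The guess for C1-H3 at the saddle, 1.68 Å, turned out 0.10 Å too long. On Ru3-H3 at the saddle point the forecaster offered 1.84 Å, which is 0.08 Å too long. The angle Ru3-H3-C1 measures 146° at the transition state. Next we look at the amine proton. O2···H6 is 1.79 Å in the transition state, and N6-H6 is 1.03 Å in the transition structure. The angle N6-H6-O2 is 159° in the transition state. At the transition state O2-C1 stands at 1.26 Å, and Ru3-N6 comes to 2.17 Å at the transition state. No bond lengths are given for the start and the end, as too few were checked. At the end H6 is still on N6 and holds O2, and the two ions lie together as a pair. It is not drawn, but at the end H3 is still held by Ru3 as well.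

OrbMol v2 imitates ωB97M-V/def2-TZVPD; a small network trained at that level on like steps corrected the electronic energies. Electronic energies include no zero-point energy, while a hydrogen moves in this step. Gas-phase electronic energy is meant, measured from the starting minimum. We pay a climb of 5.7 kcal/mol to the saddle point. One arrangement and conformer of the partners was followed, and a lower one is not ruled out. The second minimum sits 3.0 kcal/mol above the first, which leaves 2.7 kcal/mol for the reverse step. In one direction, forward or back, the barrier is near the method's error. The guess of 7.0 kcal/mol for the barrier lay 1.3 kcal/mol too high. For end minus start the guess was 1.0 kcal/mol, 2.0 kcal/mol too low.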